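What barrier and what transition state belong to the step `COC(=O)[CH:1]=[N+:8]=[N-:7].C[C:9]#[C:3]c1ccccn1>>COC(=O)[C@@H:1]1[N:8]=[N:7][C:9](C)=[C:3]1c1ccccn1`?

The forecaster could see the structures, the bonds that change, the level, the medium and the question; it could see no number of the calculation.

As drawn, from left to right, this step is a 1,3-dipolar cycloaddition of a diazo compound to an alkyne.

Partner A is `COC(=O)[CH:1]=[N+:8]=[N-:7]`, which bears C1, N7 and N8, and partner B is `C[C:9]#[C:3]c1ccccn1`, which bears C3 and C9.

In the drawing, C1 carries the ester group and is bonded to N8, which is bonded to the end atom N7. In partner B, C3 bears the pyridyl ring and C9 bears the methyl group. Two bonds form, C1-C3 and N7-C9, and the ring of the drawn product has five atoms. C1-N8 drops to a single bond, and C3-C9 goes from a triple bond in partner B to a double bond in the product.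

The forecaster mistakenly reasoned that the ester group on C1 would make N7 the more nucleophilic end of partner A, though in a diazo compound the more nucleophilic end is the carbon. It reasoned that the pyridyl ring would draw electron density from the alkyne and stabilise negative character at C3. The forecaster concluded that N7-C9 should be shorter than C1-C3 at the transition state. The forecaster argued that an internal alkyne should react less readily than a terminal one because its linear geometry would have to bend toward the product angles. The forecaster judged that the barrier should stand somewhat above that of an activated terminal alkyne. The forecaster reasoned that a strongly exothermic step should reach its transition state early. The forecaster pictured both forming bonds as still long at that point.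

Now the calculation. Energies are given in electronic energy at ωB97M-V/def2-TZVP//B3LYP-D3(BJ)/def2-SVP in the gas phase and a barrier is counted from the complex of the two partners, unless something else is named. Between the two partners, the gap from the HOMO of partner A to the LUMO of partner B at B3LYP-D3(BJ)/def2-SVP, 5.6 eV, is larger than the gap from the HOMO of partner B to the LUMO of partner A at B3LYP-D3(BJ)/def2-SVP, 4.5 eV. The saddle point of this step has a single imaginary frequency of 465i cm-1, and along the path the bonds change in one stage. The step comes with a reaction energy of -44.0 kcal/mol between the minima at the two ends of the path, in electronic energy at ωB97M-V/def2-TZVP//B3LYP-D3(BJ)/def2-SVP in the gas phase. How high is the climb? The calculation gives a barrier that comes to 25.0 kcal/mol above the complex of the two partners, in electronic energy at ωB97M-V/def2-TZVP//B3LYP-D3(BJ)/def2-SVP in the gas phase. The blind forecast of 23.0 kcal/mol for the barrier in electronic energy above the complex of the two partners at ωB97M-V/def2-TZVP//B3LYP-D3(BJ)/def2-SVP in the gas phase was 2.0 kcal/mol too low, which counts as a hit.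

Next come the two new bonds. The optimised structure has a C1-C3 distance of 2.22 Å at the transition state; the forecast of 2.40 Å for C1-C3 was 0.18 Å too long. The other new bond stands at an N7-C9 distance of 2.21 Å. The forecast of 2.12 Å for N7-C9 was 0.09 Å too short, which counts as a hit. The path ends with a C1-C3 distance of 1.49 Å at the product end of the path and an N7-C9 distance of 1.43 Å.

How far have the bonds come at the saddle point? By bond order is meant the Wiberg bond order in the IAO basis, by charge the IAO charge, at B3LYP-D3(BJ)/def2-SVP. The bond order of C1-C3 at the transition state, 0.30, and that of N7-C9, 0.30, are about the same. In the bonds already present, the computed structure has a C1-N8 bond order of 1.26 at the transition state, a C3-C9 bond order of 2.40 and an N8-N7 bond order of 2.29. C1-C3 has made 30% of its change in bond order, and N7-C9 has made 27% of its change in bond order. The two forming bonds have made 29% of their change in bond order on average. On the position of the saddle point along the path, the blind forecast that the transition state would be early holds: the saddle point is early.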